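The cyanomethyl member: `CO[C:9]1=[CH:2][C:1](=O)[C@H:7]1CC#N>>CO/[C:9]([CH:2]=[C:1]=O)=[CH:7]\CC#N`

The trifluoromethyl member: `CO[C:9]1=[CH:2][C:1](=O)[C@H:7]1C(F)(F)F>>CO/[C:9]([CH:2]=[C:1]=O)=[CH:7]\C(F)(F)F`

The two reactions drawn here belong to one class: read from left to right, each is an electrocyclic ring opening of a cyclobutenone to a vinylketene.

The single change between the two structures is the group on C7: a cyanomethyl group in the cyanomethyl member, a trifluoromethyl group in the trifluoromethyl member. Everything else in the two drawings is identical. Each reactant is a cyclobutenone, a four-membered ring of carbon atoms carrying a ketone and one ring double bond. Going round the ring: C1 is the carbonyl carbon, C2 bears one hydrogen and is double-bonded to C9, C9 carries a methoxy group, and C7 closes the ring back to C1 and bears one hydrogen plus the varied group. In both members the one bond that breaks is C1-C7, and no bond forms between atoms that were apart. C1-C2 rises to a double bond. C9-C7 rises to a double bond. C2-C9 drops to a single bond. The varied group sits directly on C7, one end of the breaking bond. Each product is an open-chain vinylketene: C1 is now the ketene carbon, bonded to the oxygen and to C2, and C9 still carries the methoxy group. C7 is an alkene carbon bearing one hydrogen and the varied group.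

The zero of both barriers is the reactant at its lowest located minimum; no structure is optimised anew in the solvent model: the geometries are the gas-phase ones; the kind of energy and the level stay the same throughout: electronic energy, at B3LYP-D3(BJ)/def2-SVP; which barrier is the lower is said only for gaps over 1.0 kcal/mol.

In the gas phase the calculation gives 23.3 kcal/mol for the cyanomethyl member and 22.2 kcal/mol for the trifluoromethyl member: the two lie 1.1 kcal/mol apart, and the trifluoromethyl member has the lower barrier.

The cyanomethyl member comes to a barrier of 24.9 kcal/mol in a conductor-like polarizable continuum model of acetonitrile, the trifluoromethyl member to one of 23.4 kcal/mol: the two lie 1.5 kcal/mol apart, and the trifluoromethyl member has the lower barrier.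

With the change of medium the cyanomethyl member's barrier moves by +1.6 kcal/mol and the trifluoromethyl member's by +1.2 kcal/mol: the gap (the trifluoromethyl member's barrier less the cyanomethyl member's) goes from -1.1 kcal/mol to -1.5 kcal/mol and so moves by 0.4 kcal/mol.

With 350 pairs of 307 reactions of this class counted, a single barrier moves by a median of 1.4 kcal/mol, the gap of a pair by a median of 0.4 kcal/mol, signs left aside; eight of ten gaps stay within 0.7 kcal/mol; of the 237 pairs whose gap is called in the gas phase, the order in the conductor-like model of acetonitrile is the same in 213, the reverse in none and too close to call in 24; this pair is among those counted.

Turning to a further pair of the class, take the gap in the gas phase as the estimate of the gap in the conductor-like model of acetonitrile, usually to within 0.7 kcal/mol; against a gap's 0.4 kcal/mol, a barrier's own median move is 1.4 kcal/mol: twice as much or more; these numbers leave aside how near the continuum model comes to the truth.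

Here the gap moves by 0.4 kcal/mol, which is within the allowance of 0.7 kcal/mol; and the order stands: the lower barrier is the trifluoromethyl member's in the gas phase and in the conductor-like model of acetonitrile.

How often such an estimate holds was counted on some computed cases of the class; for further cases it may hold less often.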